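You begin with the bonds that have to be made and broken, named by the atom labels of the reaction as drawn: `O=[N+]([O-])c1cccc([C:3]2=[C:1](Cl)[C@H:2]3CC[C@@H:8]2[C:9]3=[O:5])c1>>[O+:5]#[C-:9].O=[N+]([O-])c1cccc([C:3]2=[CH:8]CC[CH:2]=[C:1]2Cl)c1`. The step drawn here, read from left to right, is a cheletropic loss of carbon monoxide from a cyclic ketone to a diene. Which bonds break? Two of them, C2-C9 and C8-C9, and these are the two bonds that hold C9 to the carbon skeleton. Which bonds are made? Look for a new bond between atoms that were apart and you find none; every other change is a change of order between atoms already joined. C2-C1 rises to a double bond, and so does C3-C8. C1-C3 drops to a single bond. C9-O5, a double bond in the ketone, rises to a triple bond in carbon monoxide.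

What sits at these atoms in the reactant? Read `[O:5]=[C:9]1[C@H:8]2CC[C@@H:2]1[C:1](Cl)=[C:3]2c1cccc([N+](=O)[O-])c1` as a six-membered carbon ring made of C1, C2, C3, C8 and two methylene carbons, with C9 as a one-atom bridge between C2 and C8. That bridge closes two five-membered rings: one holds C9, C2, C1, C3 and C8, the other C9, C2, the two methylene carbons and C8. C2 and C8 each bear one hydrogen. C1 bears a chlorine atom. C3 bears a phenyl ring with a nitro group in the meta position.

And the products? One is carbon monoxide, `[C-:9]#[O+:5]`, which holds C9 and O5. The other is the diene `O=[N+]([O-])c1cccc([C:3]2=[CH:8]CC[CH:2]=[C:1]2Cl)c1`: the bridge is gone, a single six-membered carbon ring remains, and C2 and C8 are now alkene carbons with one hydrogen each, at the ends of a diene whose inner carbons, C1 and C3, keep the chlorine atom and the aryl ring.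

Counted from the reactant at its lowest located minimum: electronic energies, gas phase, geometries from B3LYP-D3(BJ)/def2-SVP throughout. Between B3LYP-D3(BJ)/def2-SVP and B3LYP-D3(BJ)/def2-TZVP this step's barrier moves by -3.3 kcal/mol: from 36.5 kcal/mol to 33.2 kcal/mol. The 378 steps of its class computed alike show -3.5 kcal/mol in the median for that change, eight of ten between -4.0 kcal/mol and -2.7 kcal/mol: this step lies inside that span. What to allow for on a next step of this class computed alike: 0.8 kcal/mol around the barrier at B3LYP-D3(BJ)/def2-SVP with the class's median added, as in eight of ten or more of these steps. For this step too the sum came within the allowance: 33.0 kcal/mol, 0.2 kcal/mol from its barrier at B3LYP-D3(BJ)/def2-TZVP.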